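In `C=[C:7](/[N:3]=[CH:5]/N)[O:2]O` the carbon C7 bears three things: a terminal methylene group through a double bond, the hydroperoxy oxygen O2, and the nitrogen N3. N3 is doubly bonded to C5, and C5 carries one hydrogen and an amino group. O2 holds the hydroxyl end of the hydroperoxide. The reacting atoms thus stand in a row, O2 on C7, C7 on N3, N3 on C5.

What has to change to reach `C=[C:7]=[N:3][C@H:5](N)[O:2]O`? The hydroperoxy group moves from one carbon to the other. C5-O2 forms and C7-O2 breaks. As drawn, C5-N3 drops to a single bond, and C7-N3 rises to a double bond. C7 keeps its methylene group and ends with two double bonds, while C5 becomes a carbon with four different neighbours: hydrogen, the amino group, N3 and O2.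

What shape does the passage take? O2 is still tied to C7 while it reaches for C5, with N3 between the two carbons, and at the saddle point the reacting atoms form a ring of four atoms.

Where do the geometries come from? The saddle point and the minima on both sides of it were optimised at B3LYP-D3(BJ)/def2-SVP in the gas phase, and every other level is a single point on those geometries. For the energies one convention applies: unless something else is named, an energy here is an electronic energy at B3LYP-D3(BJ)/def2-SVP in the gas phase, and a barrier is counted from the minimum at the reactant end of the path.

How high is the barrier at the geometry's own level, and what do the other levels make of it? Going through the levels by name, on the geometries optimised at B3LYP-D3(BJ)/def2-SVP, the saddle point's and those of the minima on both sides, the barrier in electronic energy above the minimum at the reactant end of the path in the gas phase comes to 51.2 kcal/mol at B3LYP-D3(BJ)/def2-SVP, 51.6 kcal/mol at B3LYP/def2-SVP, 53.9 kcal/mol at M06-2X/def2-TZVP and 50.1 kcal/mol at ωB97M-V/def2-TZVP.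

How does the product end compare with the reactant end? At the geometry's own level the step has a reaction energy of 16.6 kcal/mol in electronic energy between the minima at the two ends of the path at B3LYP-D3(BJ)/def2-SVP in the gas phase. With the dispersion term left off, the calculation finds a reaction energy of 16.9 kcal/mol in electronic energy between the minima at the two ends of the path at B3LYP/def2-SVP//B3LYP-D3(BJ)/def2-SVP in the gas phase. The third level in the series yields a reaction energy of 13.5 kcal/mol in electronic energy between the minima at the two ends of the path at M06-2X/def2-TZVP//B3LYP-D3(BJ)/def2-SVP in the gas phase. The fourth comes to a reaction energy of 13.5 kcal/mol in electronic energy between the minima at the two ends of the path at ωB97M-V/def2-TZVP//B3LYP-D3(BJ)/def2-SVP in the gas phase.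

By how much does the barrier move when the level is changed? In the same order of levels, set against B3LYP-D3(BJ)/def2-SVP, B3LYP/def2-SVP//B3LYP-D3(BJ)/def2-SVP moves the barrier, counted from the minimum at the reactant end of the path, by 0.5 kcal/mol, which counts as about the same, both in electronic energy in the gas phase. Next, set against B3LYP-D3(BJ)/def2-SVP, M06-2X/def2-TZVP//B3LYP-D3(BJ)/def2-SVP raises the barrier, counted from the minimum at the reactant end of the path, by 2.7 kcal/mol, both in electronic energy in the gas phase. Finally, set against B3LYP-D3(BJ)/def2-SVP, ωB97M-V/def2-TZVP//B3LYP-D3(BJ)/def2-SVP lowers the barrier, counted from the minimum at the reactant end of the path, by 1.1 kcal/mol, both in electronic energy in the gas phase.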